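`CC(=O)O/[CH:6]=[CH:8]\[CH:7]=[CH2:3].O=C1OC[CH:4]=[CH:2]1>>CC(=O)O[C@@H:6]1[CH:8]=[CH:7][CH2:3][C@@H:4]2COC(=O)[C@H:2]12`

`CO/[CH:6]=[CH:8]\[CH:7]=[CH2:3].O=C1OC[CH:4]=[CH:2]1>>CO[C@@H:6]1[CH:8]=[CH:7][CH2:3][C@@H:4]2COC(=O)[C@H:2]12`

The two reactions drawn here belong to one class: read from left to right, each is a Diels-Alder reaction.

In both the acetoxy member and the methoxy member, the dienophile is the same molecule: a five-membered lactone ring whose carbon-carbon double bond lies between C2 and C4. C2 stands next to the carbonyl carbon, and C4 next to the ring methylene that carries the ring oxygen. The diene chain is also common to both, running from the terminal methylene carbon C3 through C7 and C8 to C6, with double bonds at C3-C7 and C8-C6. The same two new bonds are drawn in each reaction: C3-C4 forms at the methylene end of the diene, and C6-C2 forms at the other end. No bond breaks. C3-C7, C8-C6 and C4-C2 each drop to a single bond, and C7-C8 rises to a double bond. The one group that is changed sits on C6, an atom that gains a bond in the reaction: the acetoxy member carries an acetoxy group there, the methoxy member a methoxy group. Each product holds a new six-membered carbocycle of C6, C8, C7, C3, C4 and C2, fused to the lactone ring along C4-C2, with its double bond at C7-C8 and the varied group on C6.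

The two barriers have one kind of zero: the separated molecules; the energies at both levels rest on the geometries optimised at B3LYP-D3(BJ)/def2-SVP; a gap is called only where it is larger than 1.0 kcal/mol; all barriers here are electronic energies in the gas phase.

The acetoxy member comes to a barrier of 15.1 kcal/mol at B3LYP-D3(BJ)/def2-SVP, the methoxy member to one of 13.6 kcal/mol; the gap is 1.5 kcal/mol, and the lower barrier is the methoxy member's.

At ωB97M-V/def2-TZVP the calculation gives 22.7 kcal/mol for the acetoxy member and 21.0 kcal/mol for the methoxy member: the methoxy member has the lower one, by 1.7 kcal/mol.

With the change of level the acetoxy member's barrier moves by +7.6 kcal/mol and the methoxy member's by +7.4 kcal/mol; taken as the methoxy member's barrier less the acetoxy member's, the gap is -1.5 kcal/mol at B3LYP-D3(BJ)/def2-SVP and -1.7 kcal/mol at ωB97M-V/def2-TZVP, a move of 0.2 kcal/mol.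

For the 3,504 pairs counted in this class, which 3,747 reactions make up, 6.8 kcal/mol is the median size of a barrier's move and 0.4 kcal/mol that of a gap's; eight of ten gaps move by 0.8 kcal/mol or less; among the 2,050 pairs with a called gap at B3LYP-D3(BJ)/def2-SVP the order is the same at ωB97M-V/def2-TZVP for 1,708, the other way round for 3 and too close to call for 339; this pair is among those counted.

As for a further pair of this class, carry the gap over from B3LYP-D3(BJ)/def2-SVP to ωB97M-V/def2-TZVP unchanged and allow 0.8 kcal/mol, which covers eight cases of ten; the barriers themselves move at least twice as far: 6.8 kcal/mol in the median against 0.4 kcal/mol; none of these numbers says how accurate either level is.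

For this pair the gap's move is 0.2 kcal/mol: within the 0.8 kcal/mol of eight in ten; the order of the two holds, with the methoxy member the lower at B3LYP-D3(BJ)/def2-SVP as at ωB97M-V/def2-TZVP.

How often such an estimate holds was counted on some computed cases of the class; for further cases it may hold less often.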